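The question is how high the barrier of the step `[NH+:10]1(CCCC1)[C@@]([C@@]1(N)[C@@H]2[C@H]([C@@H]2S(=O)(=O)C1)C(=O)O)([O-:7])OCC(F)(F)F.[nH:4]1[c:2](=[O:3])cccc1>>[C@H]1(C(O)=O)[C@H]2[C@@H]1[C@](CS2(=O)=O)(N)[C@]([OH:7])(OCC(F)(F)F)[N:10]1CCCC1.[n:4]1cccc[c:2]1[OH:3]` lies, and how long N10-H10 and H10-O3 are at the saddle point.

The forecaster could see the structures and which bonds change; it could see no computed energy and no computed length. In the substrate, O7 carries a negative charge and N10 carries a positive charge and H10, and both atoms sit on one carbon. N10 belongs to a five-membered ring. In the pyridone, H4 stands on N4, and O3 is double-bonded to C2. In the products, the former H4 stands on O7 and the former H10 stands on O3. O7-H4 and H10-O3 form, while N10-H10 and N4-H4 break. What happens here is a proton relay by way of 2-pyridone that turns a zwitterionic tetrahedral adduct into the neutral one.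

The forecaster pictured the pyridone bridging O7 and N10 through O3 and N4. The forecaster reasoned that these two atoms of the shuttle should be well placed for this. The forecaster thought that the trifluoroethoxy group should make O7 somewhat less basic, but it expected O7 to stay a strong base and N10-H10 a good acid. The forecaster argued that the barrier should arise mainly from reorganising the cyclic array of contacts. The forecaster judged the alkoxide to be the stronger partner, so H4 should run ahead of H10. H4 was expected to sit largely on O7 at the transition state, which would give the pyridone the character of its anion. That should make O3 more basic and should pull H10 away from N10. The forecaster judged the transition state to be early in energy terms, so H10 should stay nearer N10 than O3. The forecaster concluded with one figure for the barrier and one length for each of N10-H10 and H10-O3.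

Now the energies. Both geometries and energies stem from the neural network potential OrbMol v2. In what comes now, barriers count from the starting minimum, in gas-phase free energy (1 atm, 298 K, low modes after Grimme), if nothing else is said; in that minimum the molecules form one complex. For the step as a whole the computation gives a reaction energy of -0.3 kcal/mol, from start to end of the path, with the products still together as one complex. The optimised saddle point gives a 3.2 kcal/mol barrier. The blind forecast of 3.0 kcal/mol for the barrier ended up 0.2 kcal/mol too low. One initial conformer stands behind the barrier.

Next comes the geometry, with H4 as the simpler case. In the reactants H4 stands on N4, with N4-H4 measuring 1.05 Å in the path's first minimum. The saddle point has N4-H4 at 1.29 Å at the saddle and O7-H4 at 1.20 Å at the saddle. In the products the former H4 stands on O7, with an O7-H4 distance of 1.00 Å at the path's product end.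

GFN2-xTB provided the Wiberg bond orders. For H4 the transition state shows N4-H4 with a bond order of 0.43 in the transition structure and O7-H4 with a bond order of 0.44. H4 has thus moved less far towards O7 than the forecaster expected. For H10 the same structure shows N10-H10 with a bond order of 0.50 and H10-O3 with a bond order of 0.38. In the pyridone ring the computed saddle point has O3-C2 with a bond order of 1.31.

Now the lengths around H10. In the reactants H10 stands on N10, with N10-H10 at 1.05 Å at the path's start. The saddle point places this atom with an N10-H10 separation of 1.23 Å at the saddle point. The guess of 1.17 Å for N10-H10 turned out 0.06 Å too short. On the oxygen side, the products carry H10-O3 at 1.00 Å at the end of the path, and the saddle point has an H10-O3 length of 1.27 Å at the saddle. The forecast of 1.42 Å for H10-O3 ended up 0.15 Å too long. The potential approximates ωB97M-V in def2-TZVPD. The energy of the saddle point was lowered by three tenths of a kcal/mol, to match DFT on like steps.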